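`CCC(=O)C(C)(C)[c:7]1[n:6][s:1][c:5](=O)[o:2]1>>CCC(=O)C(C)(C)[C:7]#[N+:6][S-:1].O=[C:5]=[O:2]`

`COC(=O)CC(C)(C)[c:7]1[n:6][s:1][c:5](=O)[o:2]1>>COC(=O)CC(C)(C)[C:7]#[N+:6][S-:1].O=[C:5]=[O:2]`

The two reactions drawn here belong to one class: read from left to right, each is a loss of carbon dioxide from a 1,3,4-oxathiazol-2-one to a nitrile sulfide.

The two starting materials differ in a single group: the propanoyl member carries a propanoyl group, a ketone carbonyl with an ethyl end, and the (methoxycarbonyl)methyl member carries a methylene joined to a methyl ester. All the rest of the drawing is shared. Each molecule holds a five-membered ring of two carbons, one oxygen, one nitrogen and one sulfur. Going round it, the atoms are C7, N6, S1, C5 and O2, and O2 closes back onto C7. C5 also carries a carbonyl oxygen outside the ring. C7 bears a carbon with two methyl groups, and the changed group hangs on that carbon. The changed group therefore stands on no reacting atom: it is attached to the atom next to C7. In both reactions C7-O2 breaks and S1-C5 breaks, and the ring opens into two fragments. C5 leaves with O2 and its carbonyl oxygen as carbon dioxide, and C5-O2 rises to a double bond. The other fragment keeps C7, N6 and S1 in a chain, with C7-N6 drawn as a triple bond, a formal plus charge on N6 and a formal minus charge on S1. The changed group stays in this fragment, drawn as it was.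

No lower barrier is named where the two lie within 1.0 kcal/mol; the energies in both media rest on the geometries optimised in the gas phase; either member's barrier starts from the reactant at its lowest located minimum; the numbers compared are electronic energies at B3LYP-D3(BJ)/def2-SVP.

In the gas phase the calculation gives 31.9 kcal/mol for the propanoyl member and 32.9 kcal/mol for the (methoxycarbonyl)methyl member; the gap, 1.0 kcal/mol, is too close to call.

The propanoyl member comes to a barrier of 30.4 kcal/mol in a conductor-like polarizable continuum model of acetonitrile, the (methoxycarbonyl)methyl member to one of 31.5 kcal/mol; the gap is 1.1 kcal/mol, and the lower barrier is the propanoyl member's.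

Going from the gas phase to the conductor-like model of acetonitrile, the barrier of the propanoyl member moves by -1.5 kcal/mol, that of the (methoxycarbonyl)methyl member by -1.4 kcal/mol; the gap, the (methoxycarbonyl)methyl member's barrier less the propanoyl member's, goes from +1.0 kcal/mol to +1.1 kcal/mol: a move of 0.1 kcal/mol.

Over 189 counted pairs, made of 157 reactions of this class, by size, the median move is 1.1 kcal/mol for a barrier and 0.5 kcal/mol for a gap, and eight gaps of ten move by 1.3 kcal/mol or less; 73 of the pairs have a gap that is called in the gas phase: in the conductor-like model of acetonitrile the order is kept in 51 of these, turned round in none and too close to call in 22; the count holds this pair too.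

When a further pair of the class is taken up, carry the gap over from the gas phase to the conductor-like model of acetonitrile unchanged and allow 1.3 kcal/mol, which covers eight cases of ten; against a gap's 0.5 kcal/mol, a barrier's own median move is 1.1 kcal/mol: twice as much or more; none of these numbers says how accurate the continuum model is.

With 0.1 kcal/mol, the move of this pair's gap lies within the 1.3 kcal/mol that eight of ten keep; in the gas phase the two are too close to call; in the conductor-like model of acetonitrile the propanoyl member has the lower barrier.

How often such an estimate holds was counted on some computed cases of the class; for further cases it may hold less often.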